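Bonds to make and break in `c1cc(-[c:3]2nc[cH:9][n:1][n:5]2)co1.Fc1ccccc1[C:8]#[CH:6]>>Fc1ccccc1-[c:8]1[c:3](-c2ccoc2)nc[cH:9][cH:6]1.[N:5]#[N:1]`: C9-C6 and C3-C8 form, C9-N1 and N5-C3 break. The step drawn here, read from left to right, is a Diels-Alder reaction of a triazine or pyridazine with an alkyne in which dinitrogen leaves in the same kinetic step. From the saddle point the path followed at this level leads down to the aromatic ring and dinitrogen and passes the bicyclic adduct's geometry without stopping at a minimum. Now the two molecules. One is a six-membered triazine ring of three carbons and three nitrogens, running C3, an unlabelled nitrogen, an unlabelled carbon with its hydrogen, C9, N1, N5 and back to C3. N1 and N5 are neighbours in that ring. C3 stands between N5 and the unlabelled nitrogen and carries a furan ring, attached through a furan carbon that has no bond to the furan oxygen. C9 stands between N1 and the unlabelled carbon and carries a hydrogen. The other molecule is a terminal alkyne: C6 and C8 share the triple bond, C6 carries a hydrogen, and C8 carries a benzene ring with fluorine on the carbon next to the point of attachment. C3 and C9 stand opposite each other in the triazine ring, so the two alkyne carbons span it. N1 and N5 leave as dinitrogen, their bond drawn triple. New in the product is a pyridine ring of five carbons and the unlabelled nitrogen: C3 bears the furan ring, its neighbour C8 bears the fluorophenyl ring, and C6 and C9 each bear a hydrogen.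
Geometries from B3LYP-D3(BJ)/def2-SVP; on them electronic energies in the gas phase, barriers from the separated molecules. +8.1 kcal/mol: by so much this step's barrier moves from B3LYP-D3(BJ)/def2-SVP, 14.5 kcal/mol, to ωB97M-V/def2-TZVP, 22.6 kcal/mol. Eight of ten of the 296 steps of its class computed alike show a move between +3.0 kcal/mol and +6.4 kcal/mol, with a median of +4.1 kcal/mol: this step lies over the upper end of that span. Take what B3LYP-D3(BJ)/def2-SVP gives for the barrier of a next step computed alike, add the class's median, and the result estimates the ωB97M-V/def2-TZVP barrier within an allowance of 2.3 kcal/mol: in eight of ten cases or more a counted step stayed within the allowance. Left as it stands, this step's 14.5 kcal/mol at B3LYP-D3(BJ)/def2-SVP lies 8.1 kcal/mol from its barrier at ωB97M-V/def2-TZVP; counting the median in, the sum is 18.6 kcal/mol, the distance 4.0 kcal/mol: outside the allowance. This step does not belong to the 296 steps counted.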